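Student: How does `C[C:9](=[O:8])[CH:3](C)[C:1](C)=O>>C/[C:9]([O:8][C:1](C)=O)=[CH:3]/C` run, and how high is its barrier?

Tutor: Let us start from the drawing and look at what sits on each reacting atom. C1 carries a methyl group and a carbonyl oxygen, and it is bonded to C3. C3 carries a methyl group and a hydrogen, and it stands between C1 and C9. C9 carries a methyl group and is double-bonded to O8. On the other side of the arrow, O8 is bonded to both C9 and C1, while C1 keeps its methyl group and its carbonyl oxygen. So C1-O8 forms and C1-C3 breaks. C9-C3 rises to a double bond and C9-O8 drops to a single bond. At the transition state the reacting atoms C1, C3, C9 and O8 form a ring of four atoms.

A forecaster saw these structures and made a blind estimate. The forecaster reasoned that this ring would be awkward to reach; it expected O8 to have to reach C1 while C1-C3 was being stretched in the same small ring. It expected nothing in the structures to lower the barrier strongly. The forecaster reasoned that O8 would act as the nucleophile and C1 as the electrophilic carbon. It expected C1-O8 to change before C1-C3 since C3 should become a good leaving group only once charge could spread over C9 and O8. The forecaster pictured two stages within a single transition state, attack and then expulsion. The forecaster concluded that the transition state would be central because the step should be roughly thermoneutral and the bond changes comparably advanced.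

Now we can walk along the path. For the energies ahead, unless something else is named, an energy here is an electronic energy at B3LYP-D3(BJ)/def2-SVP in the gas phase, and a barrier is counted from the minimum at the reactant end of the path. For the bonds, by bond order is meant the Wiberg bond order in the IAO basis, by charge the IAO charge.

Where does the transition state lie? The transition state comes at 46% of the stretch of the path in which the bonds change. The atoms to watch are C1, O8 and C3: at 46% of the stretch of the path in which the bonds change the electronic energy at B3LYP-D3(BJ)/def2-SVP in the gas phase is 49.7 kcal/mol above the minimum at the reactant end of the path, with C1-O8 at 1.75 Å (bond order 0.50), C1-C3 at 2.09 Å (0.39). On where that saddle point stands, the blind forecast that the transition state would be central holds: the two forming and breaking bonds have made 54% of their change in bond order at the transition state, on average: by that measure (under 40% early, over 60% late) it is central; where it lies on the way, in per cent of the stretch, is another measure.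

How high is that barrier? The calculation arrives at a 52.1 kcal/mol barrier in electronic energy above the minimum at the reactant end of the path at ωB97M-V/def2-TZVP//B3LYP-D3(BJ)/def2-SVP in the gas phase. The path's own figure is a 49.7 kcal/mol barrier in electronic energy above the minimum at the reactant end of the path at B3LYP-D3(BJ)/def2-SVP in the gas phase. The blind forecast of 46.0 kcal/mol for the barrier in electronic energy above the minimum at the reactant end of the path at B3LYP-D3(BJ)/def2-SVP in the gas phase was 3.7 kcal/mol too low.

Do C1-O8 and C1-C3 change together or one after the other? C1-O8 reaches half of its change at 47% of the stretch of the path in which the bonds change, and C1-C3 reaches half of its change at 41% of that stretch. The blind forecast that C1-O8 would change before C1-C3 along the path is one that the numbers lean against: they put C1-C3 ahead, though not by enough on every measure for a firm call. As for the shape of the path, the forecast that the path would run in two stages does not hold: the path has a single stage.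

Now read C1-O8 and C1-C3 again: at 99% of the stretch of the path in which the bonds change the electronic energy at B3LYP-D3(BJ)/def2-SVP in the gas phase is 18.8 kcal/mol above the minimum at the reactant end of the path, with C1-O8 at 1.40 Å (bond order 0.93), C1-C3 at 2.68 Å (0.02). The point at 99% of that stretch is not the path's end: its energy stands 14.0 kcal/mol above the minimum at the product end of the path. The calculation gives a reaction energy in electronic energy between the minima at the two ends of the path at B3LYP-D3(BJ)/def2-SVP in the gas phase that comes to 4.8 kcal/mol. At this level, that is more uphill than the roughly thermoneutral step the forecaster expected.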